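Read the two molecules as drawn: `COC(=O)C[N+:9](=[CH2:3])[O-:6].COC[N:1]=[CH2:4]>>COC[N:1]1[CH2:3][N:9](CC(=O)OC)[O:6][CH2:4]1`. On the left, N9 carries the methylene carbon C3, the oxygen O6 and a side chain that ends in a methyl ester group. On the right, the imine nitrogen N1 carries a methoxymethyl group, and C4 is a bare methylene end. Two bonds form, C3-N1 and O6-C4. C3-N9 drops to a single bond, and N1-C4 drops to a single bond. The product holds a five-membered ring of N1, C3, N9, O6 and C4.

As drawn, from left to right, this step is a 1,3-dipolar cycloaddition of a nitrone to an imine.

How high is the barrier of this step, and which of several correct numbers carries that name?

The transition state in the calculation is exo, with the reacting atoms in a ring of five. To give its height a meaning, a convention comes first: unless the sentence names something else, read every energy as electronic energy at ωB97M-V/def2-TZVP on geometries from B3LYP-D3(BJ)/def2-SVP in the gas phase and every barrier as measured from the separated molecules. On that footing the step has a barrier that comes to 9.1 kcal/mol above the separated molecules, in electronic energy at ωB97M-V/def2-TZVP//B3LYP-D3(BJ)/def2-SVP in the gas phase.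

What becomes of this number once the nuclei vibrate? The saddle point then stands at a barrier that comes to 11.6 kcal/mol above the separated molecules, in electronic energy with zero-point energy at ωB97M-V/def2-TZVP//B3LYP-D3(BJ)/def2-SVP in the gas phase. The next kind of energy brings a barrier that comes to 10.5 kcal/mol above the separated molecules, in enthalpy at ωB97M-V/def2-TZVP//B3LYP-D3(BJ)/def2-SVP in the gas phase.

And the free energy? The free energy of activation is the difference in free energy between the saddle point and the starting state, the quantity that enters the rate of a step. Its plain version is a barrier that comes to 25.8 kcal/mol above the separated molecules, in free energy (harmonic, 1 atm) at ωB97M-V/def2-TZVP//B3LYP-D3(BJ)/def2-SVP in the gas phase. A separate treatment of the low modes gives a barrier that comes to 26.0 kcal/mol above the separated molecules, in free energy (low modes after Grimme, 1 atm) at ωB97M-V/def2-TZVP//B3LYP-D3(BJ)/def2-SVP in the gas phase. A change of standard state gives a barrier that comes to 23.9 kcal/mol above the separated molecules, in free energy (harmonic, 1 M) at ωB97M-V/def2-TZVP//B3LYP-D3(BJ)/def2-SVP in the gas phase. With both choices in place the step has a barrier that comes to 24.1 kcal/mol above the separated molecules, in free energy (low modes after Grimme, 1 M) at ωB97M-V/def2-TZVP//B3LYP-D3(BJ)/def2-SVP in the gas phase.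

From where does the count begin? The two molecules also form a complex at the reactant end of the path, and that minimum is a starting point of its own. From this minimum the step has a barrier that comes to 16.8 kcal/mol above the complex of the two partners, in electronic energy at ωB97M-V/def2-TZVP//B3LYP-D3(BJ)/def2-SVP in the gas phase. Its free-energy counterpart is a barrier that comes to 19.2 kcal/mol above the complex of the two partners, in free energy (low modes after Grimme, 1 M) at ωB97M-V/def2-TZVP//B3LYP-D3(BJ)/def2-SVP in the gas phase.

How far apart do the two starting points lie on the geometry's own method?

Counted from the complex of the two partners the barrier in electronic energy at B3LYP-D3(BJ)/def2-SVP in the gas phase is 11.4 kcal/mol higher than counted from the separated molecules. The depth of the complex is no sharp number here: in a double-zeta basis close partners borrow each other's basis functions, and that lowers both the complex and the transition state by a few kcal/mol against the separated molecules.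

Where does the step lead?

The ring closure shows a reaction energy of -18.3 kcal/mol between the minima at the two ends of the path, in electronic energy at B3LYP-D3(BJ)/def2-SVP in the gas phase.

The step has a reaction energy of -23.4 kcal/mol between the minima at the two ends of the path, in electronic energy at ωB97M-V/def2-TZVP//B3LYP-D3(BJ)/def2-SVP in the gas phase.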